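I start with the drawing: `CC([C@H](Nc1c(cnc(n1)-c1c2cc(cnc2[nH]c1)F)F)[CH2:6])(C)C.C([CH:7]=[CH2:8])#N>>C(#N)[CH:7][CH2:8][CH2:6][C@H](C(C)(C)C)Nc1c(F)cnc(n1)-c1c[nH]c2c1cc(cn2)F`. C6 is a methylene radical carbon. Its neighbour carries a tert-butyl group and an amine nitrogen. That nitrogen sits on a fluorinated pyrimidine ring. C7 carries the cyano group. C8 is the bare methylene end of the alkene. The change drawn is an attack of a carbon radical on an alkene that carries an acceptor group. One bond forms, C6-C8. C8-C7 becomes a single bond. In the product the radical centre sits on C7, next to the cyano group.

What would one expect from these structures? Attack at C8 should place the spin next to the nitrile, and the step should release much energy. The forecaster expected an early transition state with the forming bond long. The forecaster reasoned that a nucleophilic radical and an electron-poor alkene form a polar match, and it expected this to keep the electronic barrier low. The neopentyl-type centre next to C6 should hinder the alkene's approach only to some degree. Giving up contact between the partners and stiffening soft modes should raise the free energy barrier above the electronic one.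

Now I commit to the geometry. The transition state has C6-C8 at 2.31 Å in the transition structure and C8-C7 measuring 1.35 Å at the saddle. The guess of 2.30 Å for C6-C8 turned out 0.01 Å too short. The reactant side has C8-C7 at 1.33 Å at the path's start. The product side has a C6-C8 separation of 1.54 Å at the product end and C8-C7 measuring 1.49 Å at the path's end.

Next, the height. I fix the setting: the scale is gas-phase free energy (298 K, 1 atm, Grimme's treatment of low modes), from the partners' complex. Behind both geometries and energies stands the neural network potential OrbMol v2. The calculation finds a barrier of 8.8 kcal/mol. The blind forecast of 8.5 kcal/mol for the barrier ended up 0.3 kcal/mol too low. Where does the step finish? I get a reaction energy that comes to -22.6 kcal/mol from start to end of the path. A single arrangement and conformer of the partners was followed, and a lower one is not ruled out. The potential imitates ωB97M-V with def2-TZVPD.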